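`O=C[C:7](=[CH2:5])[CH2:9][S:3][C:8]#[N:4]>>O=C[C:7]([CH2:5][N:4]=[C:8]=[S:3])=[CH2:9]`

`C[C:7](=[CH2:5])[CH2:9][S:3][C:8]#[N:4]>>C[C:7]([CH2:5][N:4]=[C:8]=[S:3])=[CH2:9]`

Read from left to right, both reactions drawn here are of one class: each is a [3,3]-sigmatropic rearrangement of an allylic cyanate or thiocyanate to an isocyanate or isothiocyanate.

The formyl member and the methyl member share one reacting framework. Each reactant is an allylic thiocyanate: the methylene carbon C9 carries sulfur S3, S3 is bonded to the cyano carbon C8, and C8 is triple-bonded to N4. C9 is attached to C7, and C7 is double-bonded to the terminal methylene carbon C5. In each reaction, N4-C5 forms and S3-C9 breaks. C7-C5 drops to a single bond, while C9-C7 and C8-S3 each rise to a double bond; the triple bond N4-C8 becomes a double bond. The one group that is changed stands on C7: a formyl group in the formyl member, a methyl group in the methyl member. C7 neither gains nor loses a neighbour, and it is next to both C5 and C9. Each product is an allylic isothiocyanate, with N4 on C5 and a terminal methylene at C9.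

Gaps of 1.0 kcal/mol or less are left uncalled; both kinds of energy are computed on one set of geometries, optimised at B3LYP-D3(BJ)/def2-SVP, with the harmonic frequencies from there; a barrier means, for both members, the height above the reactant at its lowest located minimum; the barriers are given at B3LYP-D3(BJ)/def2-SVP, in the gas phase, all of them; for the free energies every molecule counts as an ideal gas at 1 atm and 298.15 K.

The formyl member's barrier stands at 20.1 kcal/mol and the methyl member's at 19.3 kcal/mol in electronic energy; at 0.8 kcal/mol apart the two are too close to call.

The barriers in free energy are 20.7 kcal/mol for the formyl member and 19.6 kcal/mol for the methyl member; the gap is 1.1 kcal/mol, and the lower barrier is the methyl member's.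

With the change of the kind of energy the formyl member's barrier moves by +0.6 kcal/mol and the methyl member's by +0.3 kcal/mol; taken as the methyl member's barrier less the formyl member's, the gap is -0.8 kcal/mol in electronic energy and -1.1 kcal/mol in free energy, a move of 0.3 kcal/mol.

Taking the counted pairs of the class together, 206 pairs of 148 reactions, a single barrier moves by a median of 0.6 kcal/mol, the gap of a pair by a median of 0.4 kcal/mol, signs left aside; eight of ten gaps stay within 1.1 kcal/mol; among the 141 pairs with a called gap in electronic energy the order is the same in free energy for 125, the other way round for none and too close to call for 16; the count takes in this pair too.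

Where a further pair of the class comes in, the estimate of the gap in free energy is the gap in electronic energy, to within 1.1 kcal/mol in eight cases of ten; against a gap's 0.4 kcal/mol, a barrier's own median move is 0.6 kcal/mol: more, but not twice as much; these numbers leave aside how near the harmonic treatment comes to the truth.

Here the gap moves by 0.3 kcal/mol, which is within the allowance of 1.1 kcal/mol; and an order that cannot be called in electronic energy is called in free energy: the lower barrier is the methyl member's.

How often such an estimate holds was counted on some computed cases of the class; for further cases it may hold less often.

B3LYP-D3(BJ)/def2-SVP puts the electronic barriers too low: on the same geometries ωB97M-V/def2-TZVP gives 27.9 kcal/mol for the formyl member and 27.4 kcal/mol for the methyl member.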